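Let's work through this one as you would with no computer at hand. What could the forecaster see? The drawn structures, the bonds that change and the question asked. What could it not see? Any number from the calculation. Here is the step: `CC(C)(C)O[C@@:9](Oc1ccccc1)([N@H+:10](CC(=O)N1N=CC[C@@H]1C#N)[C@@H]1C[C@@H]2CC[C@H]1C2)[O-:5].c1[c:7]([nH:11]ccc1)=[O:3]>>c1(ccccc1)O[C@:9](OC(C)(C)C)([N:10](CC(=O)N1N=CC[C@@H]1C#N)[C@@H]1C[C@H]2C[C@@H]1CC2)[OH:5].c1ccc[n:11][c:7]1[OH:3]`

Read the left side with me. N10 bears H10 and a positive charge, O5 bears a negative charge, and both atoms sit on C9. In the pyridone, N11 bears H11 and C7 bears O3. Which bonds must change? O5-H11 and H10-O3 form, while N10-H10 and N11-H11 break.

As drawn, the step is a proton relay via 2-pyridone which converts a zwitterionic tetrahedral adduct into the neutral form.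

What should such a step cost? The forecaster reasoned that the charge-separated adduct would be poorly stabilised in the gas phase. It expected that neutralising both charges would release a large amount of energy. That release should make for an early, low barrier. The forecaster assumed that the heavy atoms would need to move very little. It also expected zero-point and thermal corrections to flatten the proton motion further.

And where should H11 sit at the transition state? The forecaster judged the alkoxide oxygen to be the strongest base present. It reasoned that the pyridone nitrogen would give up H11 fairly readily, because the anion left behind would be delocalised. It expected H11 to be roughly shared between N11 and O5. The forecaster argued that the large release of energy would favour an early position. It also reasoned that the high basicity of O5 would pull H11 toward the midpoint.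

Now you can set all of that beside the calculation. A neural network potential named OrbMol v2 supplied energies and structures. Numbers mean gas-phase free energy (298 K and 1 atm, low modes after Grimme), counted from the minimum on the reactant side; in that minimum the molecules form one complex.

How high does the barrier lie? The calculation returns a barrier of 4.8 kcal/mol. The blind forecast of 2.5 kcal/mol for the barrier lies 2.3 kcal/mol under the calculated value. The step as a whole comes with a 3.0 kcal/mol reaction energy between the two end minima, where the products remain together as one complex. At this level and between these minima, the step is uphill, so the guess of a large release of energy did not hold. The start is one located arrangement of the partners, in one conformer, which need not be the lowest.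

Next, the geometry, and we begin with H10. The reactant has an N10-H10 separation of 1.03 Å at the start of the path, and the saddle point has N10-H10 at 1.22 Å in the transition structure. On the receiving side, the product has an H10-O3 length of 1.00 Å at the end of the path, and the saddle point has an H10-O3 distance of 1.30 Å at the saddle.

How far has each bond changed at the transition state? Bond orders are Wiberg values, from GFN2-xTB. For H10, the transition state has a bond order of 0.51 for N10-H10 at the saddle point and a bond order of 0.36 for H10-O3. Between heavy atoms, the transition state has a bond order of 1.06 for C9-O5, a bond order of 0.86 for N10-C9 and a bond order of 1.28 for O3-C7. For H11, the transition state has a bond order of 0.15 for N11-H11 and a bond order of 0.70 for O5-H11.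

What about the lengths around H11? The reactant has N11-H11 at 1.05 Å at the reactant end, and the saddle point has N11-H11 at 1.60 Å at the saddle point. The guess of 1.22 Å for N11-H11 is 0.38 Å shorter than the calculated value. On the oxygen side, the product has an O5-H11 separation of 0.99 Å at the product end, and the saddle point has O5-H11 at 1.03 Å in the transition state. The guess of 1.28 Å for O5-H11 is 0.25 Å longer than the calculated value. The potential was fitted to ωB97M-V with def2-TZVPD. A correction fitted to DFT on like steps lowered the energy of the saddle point by three tenths of a kcal/mol.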